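`O=[N+]([O-])c1cccc([C:3](/[CH:2]=[CH:5]\[CH:8]=[CH2:9])=[O:6])c1`

One bond has to be made here: C9-O6 forms, joining the carbonyl oxygen to the methylene end of the chain. No bond of the drawn skeleton breaks. What pays for the new link is a reshuffling of the double bonds along the way. C3-O6 drops to a single bond, C2-C3 rises to a double bond, C5-C2 drops to a single bond, C8-C5 rises to a double bond, and C9-C8 drops to a single bond. The starting material is the open-chain ketone `O=[N+]([O-])c1cccc([C:3](/[CH:2]=[CH:5]\[CH:8]=[CH2:9])=[O:6])c1`, with a nitrophenyl group on C3. The product `O=[N+]([O-])c1cccc([C:3]2=[CH:2][CH:5]=[CH:8][CH2:9][O:6]2)c1` keeps that aryl group on C3 and now holds a six-membered ring made of O6, C3, C2, C5, C8 and C9.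

The nitrophenyl group takes no part in the list of changing bonds, and the whole event is a ring closure within a single molecule.

A chemist who wants to use such a result asks two plain things. How high is the barrier for this closure? And how much does the answer depend on the level chosen for the energy? The saddle point and the minima on both sides were optimised once; the other levels were then applied to those same structures. As for the conventions, the level is B3LYP-D3(BJ)/def2-SVP in the gas phase and the energies are given in electronic energy, unless something else is named; a barrier is counted from the reactant at its lowest located minimum.

The shifts come ahead of the barriers. Going to the Minnesota-type level, set against B3LYP-D3(BJ)/def2-SVP, M06-2X/6-311+G(d,p)//B3LYP-D3(BJ)/def2-SVP raises the barrier, counted from the reactant at its lowest located minimum, by 1.8 kcal/mol, both in electronic energy in the gas phase. For the remaining level, set against B3LYP-D3(BJ)/def2-SVP, PBE0-D3(BJ)/def2-TZVP//B3LYP-D3(BJ)/def2-SVP lowers the barrier, counted from the reactant at its lowest located minimum, by 1.5 kcal/mol, both in electronic energy in the gas phase.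

Now the barriers themselves, in the same order of levels. For this ring closure, on the geometries optimised at B3LYP-D3(BJ)/def2-SVP, the saddle point's and those of the minima on both sides, the barrier in electronic energy above the reactant at its lowest located minimum in the gas phase comes to 21.4 kcal/mol at B3LYP-D3(BJ)/def2-SVP, 23.2 kcal/mol at M06-2X/6-311+G(d,p) and 19.9 kcal/mol at PBE0-D3(BJ)/def2-TZVP.

What does the closure return once the ring is made? At the level of the optimisation the calculation finds a reaction energy of -1.2 kcal/mol in electronic energy between the separate, relaxed molecules of the two sides at B3LYP-D3(BJ)/def2-SVP in the gas phase. The second level in the series has a reaction energy of -4.0 kcal/mol in electronic energy between the separate, relaxed molecules of the two sides at M06-2X/6-311+G(d,p)//B3LYP-D3(BJ)/def2-SVP in the gas phase. The third level yields a reaction energy of -4.7 kcal/mol in electronic energy between the separate, relaxed molecules of the two sides at PBE0-D3(BJ)/def2-TZVP//B3LYP-D3(BJ)/def2-SVP in the gas phase.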